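How far along its path does the saddle point of this step lie, and where does that stand among steps of its kind?

Let us take the bonds that have to be made and broken from the labelled reaction: `O=Cc1cn[c:7]([N:6]=[N+:3]=[N-:5])[n:9]c1>>O=Cc1cn[c:7]2[n:6][n:3][n:5][n:9]2c1`. As drawn, from left to right, this step is an azide-tetrazole ring closure.

One new bond is needed: N9-N5 forms. N9 is a ring nitrogen of the starting molecule, and N5 is the end nitrogen of the azide group. Both atoms belong to one molecule, so the ring closes within that molecule and no second partner enters. The list of changes marks no bond as broken, and every atom of the starting molecule is still there in the product. C7-N6 gains double-bond character: it is drawn as a single bond in the azide and as a bond of the new ring in the product. N3-N5 is present on both sides.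

Now look at what stands around these atoms. The starting molecule, `[N-:5]=[N+:3]=[N:6][c:7]1ncc(C=O)c[n:9]1`, is a pyrimidine, a six-membered ring of four carbons and two nitrogens. C7 is the ring carbon between the two ring nitrogens. N9 is one of them, and the other carries no label. C7 bears the azide group through N6. The chain then runs from N6 to N3 to N5, with a formal positive charge on N3 and a formal negative charge on N5. The other ring neighbour of N9 is a carbon that bears hydrogen. The aldehyde group stands on the third ring atom from C7, counted in either direction, so it sits on neither reacting atom.

The product, `O=Cc1cn[c:7]2[n:6][n:3][n:5][n:9]2c1`, keeps the aldehyde group and the six-membered ring, and it has a five-membered ring fused to that ring. The new ring runs C7, N6, N3, N5, N9 and back to C7. C7 and N9 belong to both rings. The product is drawn with no formal charges. C7 has the same three neighbours on both sides, while N9 goes from two neighbours to three: C7, N5 and the ring carbon.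

How far a bond has come means the share that it has made of its change in Wiberg bond order between the path's two ends; energies are electronic, at B3LYP-D3(BJ)/def2-SVP, in the gas phase, counted from the minimum at the reactant end of the path. This step's barrier is 25.0 kcal/mol and its reaction energy +7.8 kcal/mol. The saddle point has N9-N5 at 1.93 Å (bond order 0.48). The forming bond has come 39% of its way at the saddle point; the 382 steps of its class computed alike show a median of 36%, eight of ten between 23% and 39%: this step lies at the upper edge of that span, within a point of its end. These steps split at their median reaction energy, +0.9 kcal/mol: the half with the lower reaction energies has its saddle points at a median of 25%, the other half at 38%: in this class the bonds have come less far at the saddle points of the steps with the lower reaction energies; this step is of the half with the higher reaction energies. Its class beside two others computed alike, in the order of their median reaction energies; each gives that median and the median of how far the bonds have come at the saddle points: 149 steps of the kind a 1,3-dipolar cycloaddition of a nitrile imine to an alkyne: -107.9 kcal/mol, 15%; 90 steps of the kind a [3,3]-sigmatropic rearrangement of an allylic imidate to an amide (the Overman type): -19.1 kcal/mol, 45%; this step's own class, 382 steps: +0.9 kcal/mol, 36%. Within 13 points of the median of this step's class: there lie eight of ten or more of its steps, and so much a next step of the class has to allow for; less far the lower that next step's reaction energy. At the more reliable ωB97M-V/def2-TZVP the median reaction energy for this step's class would be about -5 kcal/mol in place of +0.9 kcal/mol, so over half of the steps counted for it are downhill, not uphill.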